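Bonds to make and break, read off `Clc1cccc(C/[CH:7]=[O+:2]/[BH3-:4])c1>>Clc1cccc(C[CH2:7][O:2][BH2:4])c1`: H4-C7 is the new bond and B4-H4 is the one that is lost. The step drawn here, read from left to right, is a hydride shift from boron to carbon in the Lewis adduct of a borane and a carbonyl compound. The left side is one molecule, an aldehyde with a borane bound at its carbonyl oxygen. O2 carries the formal plus charge and B4 the formal minus charge. C7 is the carbonyl carbon, double-bonded to O2, with one hydrogen of its own and a methylene link to a benzene ring. Chlorine stands meta to that methylene link on the ring. B4 carries three hydrogens, and H4 is one of them. The chain H4, B4, O2, C7 runs unbroken on the left, with H4 three bonds away from C7. The right side is again one molecule, an alkoxyborane in which neither O2 nor B4 has a formal charge. The former H4 stands on C7 there, and C7 is now a methylene carbon with two hydrogens. C7-O2 drops to a single bond. As drawn, C7 has three bonded neighbours on the left and four on the right. B4 has four bonded neighbours on the left and three on the right, two of them hydrogens. Both reaction energies are differences between the reactant and the product, each at its lowest located minimum, product side less reactant side; in this class one molecule becomes another; the geometries, the harmonic frequencies and the energies all come from one level, B3LYP-D3(BJ)/def2-SVP in the gas phase; 298.15 K, every species an ideal gas at 1 atm. A correction of +3.7 kcal/mol leads from this step's reaction energy of -39.8 kcal/mol in electronic energy to -36.1 kcal/mol in free energy. +1.4 kcal/mol is the entropy term by itself: with the count of molecules unchanged, translation carries over and rotation nearly so; the remaining +2.3 kcal/mol of the correction comes from zero-point energy and thermal enthalpy. Over all 14,077 computed steps in which one molecule becomes another, whatever their class, none larger than 26 non-hydrogen atoms, around a median of 0.0 kcal/mol, four in five of the corrections lie from -1.7 kcal/mol to +2.8 kcal/mol; so a step of no known class is estimated by its electronic reaction energy unchanged, with 2.8 kcal/mol as the margin. Among 253 counted steps of this class the median correction is +2.8 kcal/mol; +1.7 kcal/mol to +3.7 kcal/mol holds four in five; this step lies at the upper end of that range. With the class known, add 2.8 kcal/mol to a further step's electronic reaction energy to get the one in free energy, with a margin of 1.1 kcal/mol, as far as that range reaches from the median; the margins told here describe the correction's spread, not the reaction energy's accuracy. Worked on this step, the rule by the count of molecules keeps -39.8 kcal/mol; computed: -36.1 kcal/mol; 3.7 kcal/mol apart, outside the count's margin of 2.8 kcal/mol. The class's rule yields -39.8 kcal/mol plus 2.8 kcal/mol, that is -37.0 kcal/mol, and leaves 0.9 kcal/mol to the computed -36.1 kcal/mol: inside the class's margin of 1.1 kcal/mol; on this step the class's rule is the closer of the two.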